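A forecaster working on this step had the structures, the bonds that change, the level and the medium in hand, and it had no number from the calculation. It could read connectivity from the drawing, but it had no barrier and no distance to go on. The step is `C1(CC[C@H](C[C@@H:6]2O[C@H]([C@H](O)[C@H:5]2[O:1][C:7](=[O:3])C)n2cnc3c2ncnc3N)N)CCCCC1>>[C:7](C)([OH:3])=[O:1].O1[C@H]([C@@H]([CH:5]=[C:6]1C[C@H](N)CCC1CCCCC1)O)n1cnc2c1ncnc2N`. The drawing shows a loss of acetic acid from an acetate.

The reactant contains a five-membered ring with one oxygen among its atoms. The acetate group is joined through O1 to the ring carbon C5, and its carbon C7 carries the carbonyl oxygen O3. The neighbouring ring carbon C6 bears H6, the ring oxygen and the side chain. As drawn, O3-H6 forms while O1-C5 and C6-H6 break. In the drawn products, C7-O3 turns into a single bond, and C7-O1 becomes a double bond. C5-C6 also turns into a double bond.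

The forecaster pictured a cyclic arrangement in which O3 would take H6 from C6. The forecaster reasoned that the transition state should be polar, with partial cationic character on C5 and an incipient carboxylate. It argued that the neighbouring hydroxyl-bearing carbon and the ring oxygen should disfavour that positive charge, because both would withdraw electrons. The forecaster thought the ring oxygen on C6 would also help somewhat, because the new double bond would belong to an enol ether and C6-H6 would be slightly activated. The forecaster concluded that the barrier should sit slightly above that of a simple secondary acetate. The forecaster expected the hydrogen to stand roughly between C6 and O3. It argued that the strongly basic incipient carboxylate oxygen would pull the proton fairly far across; that should make the two distances nearly equal.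

The neural network potential OrbMol v2 produced the geometries and energies. The potential was fitted to ωB97M-V in def2-TZVPD. A small network taught on like steps at the potential's target DFT level adjusted the electronic energies and left the geometries unchanged. Gas-phase electronic energy is meant, measured from the reactant-side minimum.

For the height of this step, the computation shows a 55.6 kcal/mol barrier; the blind guess of 50.0 kcal/mol for the barrier ended up 5.6 kcal/mol too low. The step also carries an energy of reaction of 2.7 kcal/mol from one end of the path to the other, where the products remain together as one complex. The barrier belongs to one initial conformer.

Now the geometry. For the two bonds that break, the computed reactant structure has O1-C5 of length 1.44 Å at the reactant end and a C6-H6 distance of 1.10 Å at the reactant end. The saddle point shows O1-C5 at 2.04 Å. GFN2-xTB supplied the Wiberg bond orders. The same structure carries O1-C5 with a bond order of 0.28 in the transition state, C6-H6 with a bond order of 0.45 and O3-H6 with a bond order of 0.33. Around the acetate carbon and the two ring carbons it has C7-O3 with a bond order of 1.43, C7-O1 with a bond order of 1.46 and C5-C6 with a bond order of 1.36.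

Turning to H6 and its bond to carbon, the optimised saddle point has a C6-H6 separation of 1.30 Å at the saddle point; the forecast of 1.32 Å for C6-H6 proved 0.02 Å too long. For the bond that forms, the product side has O3-H6 measuring 0.98 Å at the path's end. The saddle point has O3-H6 of length 1.36 Å at the saddle point; the forecast of 1.30 Å for O3-H6 came out 0.06 Å too short. The electronic energies hold no zero-point energy, and a hydrogen moves in this step.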